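`C[C@@H:5]1[N:7]=[N:6][CH2:4][CH:3]=[C:8]1Cl>>C/[CH:5]=[C:8](\Cl)[CH:3]=[CH2:4].[N:7]#[N:6]`

`C[Si](C)(C)C[C:8]1=[CH:3][CH2:4][N:6]=[N:7][C@@H:5]1C>>C[Si](C)(C)C/[C:8](=[CH:5]\C)[CH:3]=[CH2:4].[N:7]#[N:6]`

As drawn, from left to right, either reaction is a retro-Diels-Alder loss of dinitrogen from a 3,6-dihydropyridazine to a diene.

Same in both, the chloro member and the (trimethylsilyl)methyl member: a six-membered ring holding two neighbouring nitrogens joined by a double bond, plus one carbon-carbon double bond. Going round the ring by labels: C5, N7, N6, C4, C3, C8, and back to C5. C5 carries a methyl group and a hydrogen, C4 is a methylene, and C3 carries one hydrogen. The double bonds are N6-N7 and C3-C8.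

Two bonds break, C5-N7 and C4-N6, and the drawing has no new bond between atoms that were apart. On the product side, C5-C8 rises to a double bond, C3-C4 rises to a double bond, C8-C3 drops to a single bond, and N6-N7 rises to a triple bond.

The one thing changed is the group on C8: a chlorine atom in the chloro member, and in the (trimethylsilyl)methyl member a (trimethylsilyl)methyl group attached through its methylene carbon. C8 belongs to neither breaking bond. It is bonded directly to C5, one end of C5-N7.

Products in both: dinitrogen, from N6 and N7, and an open-chain diene running C4, C3, C8, C5, with the methyl group on C5 and the varied group on C8.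

The zero of both barriers is the reactant at its lowest located minimum; every barrier below is an electronic energy in the gas phase; the geometries come from B3LYP-D3(BJ)/def2-SVP for both levels; a gap is called only where it is larger than 1.0 kcal/mol.

The chloro member comes to a barrier of 8.3 kcal/mol at B3LYP-D3(BJ)/def2-SVP, the (trimethylsilyl)methyl member to one of 8.9 kcal/mol; at 0.6 kcal/mol apart the two are too close to call.

At ωB97M-V/def2-TZVP the calculation gives 11.1 kcal/mol for the chloro member and 12.2 kcal/mol for the (trimethylsilyl)methyl member; between the two lies a gap of 1.1 kcal/mol, the chloro member being the lower.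

With the change of level the chloro member's barrier moves by +2.8 kcal/mol and the (trimethylsilyl)methyl member's by +3.3 kcal/mol; the gap, the (trimethylsilyl)methyl member's barrier less the chloro member's, goes from +0.6 kcal/mol to +1.1 kcal/mol: a move of 0.5 kcal/mol.

Over 315 counted pairs, made of 253 reactions of this class, the same change of level moves a barrier by 3.4 kcal/mol in the median and a pair's gap by 0.4 kcal/mol, sizes without sign; eight of ten gaps move by 0.8 kcal/mol or less; taken over the 144 pairs whose gap is called at B3LYP-D3(BJ)/def2-SVP: the same order at ωB97M-V/def2-TZVP in 120, the other order in none, too close to call in 24; this pair is among those counted.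

When a further pair of the class is taken up, the gap at B3LYP-D3(BJ)/def2-SVP carries over to ωB97M-V/def2-TZVP as it is, within 0.8 kcal/mol in eight cases of ten; a barrier by itself moves by 3.4 kcal/mol in the median, at least twice as far as a gap (0.4 kcal/mol); these numbers leave aside how near either level comes to the truth.

Worked on this pair: a move of 0.5 kcal/mol, within the allowance of 0.8 kcal/mol; the order of the two is too close to call at B3LYP-D3(BJ)/def2-SVP and called at ωB97M-V/def2-TZVP, with the chloro member the lower.

How often such an estimate holds was counted on some computed cases of the class; for further cases it may hold less often.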